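`C[C:6]12CO[C:4]1(N)[N:8]2[CH3:1]`

The ring of atoms in which the bonds change runs C6, C1, N8, C4, four atoms at the saddle point of `C[C:6]12CO[C:4]1(N)[N:8]2[CH3:1]>>C[C:6]1([CH3:1])CO[C:4](N)=[N:8]1`. A carbon-carbon bond forms, a carbon-carbon bond breaks, a carbon-nitrogen bond breaks and a carbon-nitrogen single bond becomes a double bond: this step and the other members of its class, steps that start from one molecule, taken from two public data sets and computed anew, share this pattern of bonds. Of a structure only the changing bonds, and which of them have an atom in common, decide on membership; 10 non-hydrogen atoms is the largest member's size.

Note for later: read the reactant carefully, since its labels are easy to misplace. It is a neutral fused bicyclic molecule with no formal charges as drawn. C4, C6 and N8 make a three-membered ring. C4, C6, the methylene carbon and the ring oxygen make a four-membered ring. The two rings share the C6-C4 bond. C4 bears the ring oxygen and an amino group, on top of its bonds to C6 and N8. C6 bears a methyl group and the methylene carbon, on top of its bonds to C4 and N8. N8 bears the methyl group whose carbon is C1, and that group is the one that changes partner.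

Now the changes, all in the same step. C6-C4 breaks, and that opens the shared bond of the two rings. C1-N8 breaks and C6-C1 forms, so the carbon C1 ends up on C6. C4-N8 rises to a double bond. New in the product is a five-membered ring of C4, N8, C6, the methylene carbon and the oxygen, with two methyl groups on C6 and the amino group on C4.

The two barriers told here count from the minimum at the reactant end of the path; in this class one molecule passes through the saddle point; all at B3LYP-D3(BJ)/def2-SVP, geometries and harmonic frequencies too, as an ideal gas at 298.15 K and 1 atm. To the electronic barrier are added the changes in zero-point energy and thermal enthalpy and the entropy term, which is minus the temperature times the change in entropy. In free energy the barrier of this step reads 85.5 kcal/mol, in electronic energy 88.0 kcal/mol: they differ by the correction, -2.5 kcal/mol. Among 151 steps of this class the correction runs from -4.1 kcal/mol to -1.5 kcal/mol in four cases of five, with -3.0 kcal/mol as its median; the step told here lies inside that range. To estimate a further step of this class, take 3.0 kcal/mol off its electronic barrier and expect to be within 1.5 kcal/mol, as for at least four in five counted steps. For this step the median correction gives 85.0 kcal/mol, the computed barrier 85.5 kcal/mol: a gap of 0.5 kcal/mol, inside the margin.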